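Both reactants place the same atoms around the reacting centre, and the drawn reaction of the furyl compound shows them: `C[SiH:5](C)[C:6](c1ccco1)=[O:8]>>C[SiH:5](C)[O:8][C:6]c1ccco1`. Carbon C6 holds the carbonyl oxygen O8, the silicon Si5 with its two methyl groups and its hydrogen, and a 2-furyl ring, joined through the ring carbon next to the ring oxygen. In the partner compound, `C[SiH:5](C)[C:6](c1ccncc1)=[O:8]`, the same C6 holds a 4-pyridyl ring, joined through the ring carbon opposite the ring nitrogen.

Reading across the arrow, silicon moves from carbon to oxygen: Si5-O8 forms, Si5-C6 breaks, and C6-O8 drops to a single bond. C6 ends up bonded only to O8 and the ring. The group that varies stands directly on C6, an atom that loses a bond, and Si5 and O8 are the neighbours of that atom.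

Three questions are open. How high is the barrier in each member? How do the bonds and charges at the transition state compare? Where does each step end?

Energies are given in electronic energy at ωB97M-V/def2-TZVP//B3LYP-D3(BJ)/def2-SVP in the gas phase, unless something else is named, and a barrier is counted from the reactant at its lowest located minimum. For the exchange of the ring on C6, going from the 4-pyridyl member to the 2-furyl member lowers the barrier in electronic energy above the reactant at its lowest located minimum at ωB97M-V/def2-TZVP//B3LYP-D3(BJ)/def2-SVP in the gas phase by 1.1 kcal/mol, from 30.4 kcal/mol to 29.3 kcal/mol.

Now the transition states of the two members. By bond order is meant the Wiberg bond order in the IAO basis, by charge the IAO charge, at B3LYP-D3(BJ)/def2-SVP. In the calculation, the transition state is central in both members. The ring sits on C6. The bond to ask about next is Si5-C6, and then Si5-O8, on the oxygen of the carbonyl group. How far has each come in the two members, and what charge do Si5 and O8 carry? For these quantities, the two members are about the same in the mean share of their change in bond order that the two forming and breaking bonds have made, the charge on Si5, the charge on O8 and the synchronicity, all at the transition state.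

One reacting atom remains, the carbon that bears the varied ring. What charge does it hold in each member? At that atom, the charge on C6 at the transition state of the 2-furyl member, -0.01 e, is more negative than that at the transition state of the 4-pyridyl member, 0.03 e.

The product side comes next. Each step leaves C6 bonded to O8 and the ring, and the ring is again the sole difference. Where does each member end relative to its reactant? The reaction energy in electronic energy between the separate, relaxed molecules of the two sides at ωB97M-V/def2-TZVP//B3LYP-D3(BJ)/def2-SVP in the gas phase for the 4-pyridyl member, 24.7 kcal/mol, is higher than that for the 2-furyl member, 22.0 kcal/mol.

A final pair of barriers can be set beside the first: the barrier in electronic energy above the reactant at its lowest located minimum at B3LYP-D3(BJ)/def2-SVP in the gas phase for the 4-pyridyl member, 37.3 kcal/mol, is higher than that for the 2-furyl member, 36.2 kcal/mol.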